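`CC(=O)/[CH:1]=[N+:6](/C)[O-:5].COC(=O)CC[C:7]#[CH:8]>>COC(=O)CC[C:7]1=[CH:8][O:5][N:6](C)[C@@H:1]1C(C)=O`

`CC(=O)/[CH:1]=[N+:6](/C)[O-:5].c1ccc(C[C:7]#[CH:8])nc1>>CC(=O)[C@@H:1]1[N:6](C)[O:5][CH:8]=[C:7]1Cc1ccccn1`

As drawn, from left to right, either reaction is a 1,3-dipolar cycloaddition of a nitrone to an alkyne.

One group is changed from the first drawing to the second. The (methoxycarbonyl)methyl member carries a methylene bearing a methyl ester, and the 2-pyridyl member carries a pyridine ring joined through the carbon beside its nitrogen. The nitrone is the same molecule in both reactions. Its C1 holds an acetyl group and a hydrogen and is double-bonded to N6; N6 carries a methyl group and O5, with the positive charge on N6 and the negative charge on O5. Each alkyne has a hydrogen on C8, and a methylene on C7. The changed group hangs on that methylene, so it stands on no reacting atom and next to none: it is further off, with the methylene between it and C7.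

In both reactions two bonds form, C1-C7 and O5-C8, and no bond breaks outright as drawn. C1-N6 drops to a single bond, and C7-C8 drops from a triple to a double bond. Each product is a neutral ring of five atoms, running O5, N6, C1, C7, C8. The acetyl group stays on C1 and the methyl group on N6, and C7 keeps the side chain with the changed group.

The numbers compared are electronic energies in the gas phase; which barrier is the lower is said only for gaps over 1.0 kcal/mol; no structure is optimised anew for either level: the geometries are those of B3LYP-D3(BJ)/def2-SVP; the two barriers have the same kind of zero: the separated molecules.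

The barriers at B3LYP-D3(BJ)/def2-SVP are 4.8 kcal/mol for the (methoxycarbonyl)methyl member and 6.5 kcal/mol for the 2-pyridyl member: the (methoxycarbonyl)methyl member has the lower barrier, by 1.7 kcal/mol.

The (methoxycarbonyl)methyl member comes to a barrier of 11.3 kcal/mol at B3LYP-D3(BJ)/def2-TZVP, the 2-pyridyl member to one of 12.3 kcal/mol; with 1.0 kcal/mol between the two, the barriers are too close to call.

With the change of level the (methoxycarbonyl)methyl member's barrier moves by +6.5 kcal/mol and the 2-pyridyl member's by +5.8 kcal/mol; taken as the 2-pyridyl member's barrier less the (methoxycarbonyl)methyl member's, the gap is +1.7 kcal/mol at B3LYP-D3(BJ)/def2-SVP and +1.0 kcal/mol at B3LYP-D3(BJ)/def2-TZVP, a move of 0.7 kcal/mol.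

Taking the counted pairs of the class together, 438 pairs of 420 reactions, a barrier's move has a median size of 4.9 kcal/mol, a gap's move one of 0.4 kcal/mol, and eight of ten gaps move by no more than 0.8 kcal/mol; 285 of the pairs have a gap that is called at B3LYP-D3(BJ)/def2-SVP: at B3LYP-D3(BJ)/def2-TZVP the order is kept in 253 of these, turned round in none and too close to call in 32; this pair is among those counted.

If a further pair of this class is in question, take the gap at B3LYP-D3(BJ)/def2-SVP as the estimate of the gap at B3LYP-D3(BJ)/def2-TZVP, usually to within 0.8 kcal/mol; against a gap's 0.4 kcal/mol, a barrier's own median move is 4.9 kcal/mol: twice as much or more; the 0.8 kcal/mol comes from the spread of the gaps' moves and says nothing of the error of either level.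

With 0.7 kcal/mol, the move of this pair's gap lies within the allowance of 0.8 kcal/mol; the order of the two is called at B3LYP-D3(BJ)/def2-SVP and too close to call at B3LYP-D3(BJ)/def2-TZVP.

How often such an estimate holds was counted on some computed cases of the class; for further cases it may hold less often.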